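In `COC(=O)C[C@:6]1([C:5](C)=O)[CH:3]=[CH:4][CH:1]=[CH:7]1>>COC(=O)C[C:6]1=[CH:7][CH:1]=[CH:4][C@@H:3]1[C:5](C)=O`, the bond to be made is C5-C3 and the bond to be broken is C5-C6. As drawn, from left to right, this step is a [1,5]-sigmatropic shift of an acyl group around a cyclopentadiene ring. The reactant is a five-membered carbon ring of C6, C3, C4, C1 and C7. As drawn, it has double bonds at C3-C4 and C1-C7, linked by the single bond C4-C1. C6 is the one ring atom that bears no hydrogen and has no ring double bond; each of C3, C4, C1 and C7 bears one hydrogen. C6 carries two substituents: an acetyl group, attached through its carbonyl carbon C5, and a methylene group that leads on to a methyl ester, whose carbonyl carbon stands two bonds from the ring. The two ring neighbours of C6 are C3 and C7, and of these C3 is the atom that receives C5. C5 keeps its methyl group and its carbonyl oxygen, and the methylene group and the ester stay on C6. No bond of the ring breaks. Within the ring, C3-C4 drops to a single bond and C1-C7 drops to a single bond, while C4-C1 rises to a double bond and C6-C7 rises to a double bond. In the product, C3 is the saturated ring carbon, bearing the acetyl group and its hydrogen, and C6 is a doubly bonded ring carbon whose one substituent is the methylene group. C3 of the product is drawn as a stereocentre; C6 of the reactant has a stereo mark only because the labels tell its two identical ring branches apart. Gas phase, electronic energies, barriers from the reactant at its lowest located minimum; the geometries come from B3LYP-D3(BJ)/def2-SVP. From B3LYP-D3(BJ)/def2-SVP to B3LYP-D3(BJ)/def2-TZVP this step's barrier goes from 20.3 kcal/mol to 20.6 kcal/mol: by +0.3 kcal/mol. Its class, 136 steps computed alike, has a median of +0.3 kcal/mol for that change, with eight of ten from -0.4 kcal/mol to +0.8 kcal/mol: this step lies inside that span. Between B3LYP-D3(BJ)/def2-SVP and B3LYP-D3(BJ)/def2-TZVP the class's median move is small, +0.3 kcal/mol: on a next step of this class computed alike it is the allowance that counts: 0.7 kcal/mol around the barrier at B3LYP-D3(BJ)/def2-SVP with the median added, as in eight of ten or more of these steps. For this step too the sum came within the allowance: 20.6 kcal/mol, 0.0 kcal/mol from its barrier at B3LYP-D3(BJ)/def2-TZVP; without the median added the miss is 0.3 kcal/mol; this step is one of the 136 steps counted.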